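How high is the barrier for this step? Begin with the drawing: `CCc1[nH]c2nc(Sc3cccnc3)nc(Cl)c2c1[C:8](C)=[O:9].[FeH2:1]<-1<-2(<-[NH:6](CC[P:5]1(C)C)CC[P:3]2(C)C)<-[C-]#[O+]>>CCc1[nH]c2nc(Sc3cccnc3)nc(Cl)c2c1[C@H:8](C)[O-:9].[FeH+:1]<-1<-2(<-[NH:6](CC[P:5]2(C)C)CC[P:3]1(C)C)<-[C-]#[O+]`

What happens here is the shift of a hydride from a pincer complex of iron to a carbonyl group, as far as the ion pair. In the drawing C8-H1a forms while Fe1-H1a breaks. This is one step of the cycle, from a complex taken as formed. The two drawn molecules make up one complex at the start. At the start Fe1 carries carbon monoxide and an amine pincer with two dimethylphosphino arms. Beside these, Fe1 carries hydrides H1b and H1a, and N6 bears H6. The partner is a ketone: C8 carries O9 and a methyl group and sits on a pyrrole ring with an ethyl group, fused to a pyrimidine ring that bears chlorine and a sulfur link to a pyridine ring. A neural network potential named OrbMol v2 gave the energies and geometries. The complex was taken as a singlet throughout.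

The forecaster saw the structures, the type of step, the method and a remark on the start, and no number. The forecaster reasoned that H1a, opposite the other hydride H1b, was loosely held and strongly hydridic, with the electron-rich phosphine arms and the amine adding to that and the lone carbon monoxide only partly offsetting them, so delivery to C8 looked easy with no prior change at the metal. The forecaster judged the acceptor less willing, since the carbonyl at C8 was conjugated with an electron-rich pyrrole, rather like a vinylogous amide, and the neighbouring ethyl and chloropyrimidine groups crowded the approach, while the electron-poor pyrimidine won back some electrophilicity. The forecaster took H6 to hold O9 throughout, steadying the growing negative charge, and to tighten that hold at the finish. It reasoned that separating charge in the gas phase was costly, though the attraction within the tight ion pair would recover much of it, and that the cation gained little from its vacant site unless oxygen reached it, so it judged the step fairly uphill. It expected a middling barrier, with the top only a little above the ion pair, and judged the top somewhat late, with C8-H1a well short of a nonbonded contact and Fe1-H1a stretched from its starting length.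

OrbMol v2 was fitted to ωB97M-V/def2-TZVPD, and a small network taught at that level on like steps corrected the electronic energies. Take the energies first. Numbers mean gas-phase electronic energy, measured from the first minimum. The answer to the question is an 11.2 kcal/mol barrier. The barrier starts from one arrangement and conformer of the partners, and a lower one may exist. Counted from the start, the final form is 9.2 kcal/mol higher. That leaves 2.0 kcal/mol for the reverse step. Keep these cautions beside the energies. In one direction, forward or back, the barrier lies near the error of the method. Zero-point energy is missing from the electronic energies, while a hydrogen moves in this step. Now set the forecast beside the energies. On the barrier the forecaster named 13.0 kcal/mol, which is 1.8 kcal/mol too high. On the end minus the start the forecaster said 8.0 kcal/mol, which is 1.2 kcal/mol too low.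

Next come the distances, starting with the hydrogen in transit. C8-H1a is 1.57 Å at the top, and at the top Fe1-H1a stands at 1.68 Å. On C8-H1a at the saddle point the forecaster offered 1.60 Å, which is 0.03 Å too long. For Fe1-H1a at the saddle point the guess, 1.68 Å, equals what was computed. The carbonyl and the amine come after that. O9···H6 is 1.66 Å at the top, and at the top N6-H6 stands at 1.04 Å. At the top O9-C8 measures 1.26 Å. The metal framework completes the picture. Fe1-H1b comes to 1.53 Å at the top, and Fe1-N6 is 2.06 Å at the top. At the top Fe1-P5 stands at 2.20 Å, and at the top Fe1-P3 reads 2.18 Å.

The last word goes to the finish. At the end H6 is still on N6 and holds O9, and the two ions lie together as a pair. Though it is not drawn, at the end H1a is still held by Fe1 as well. Bond lengths at the start and the end are left out, as too few were checked.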